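Question: which bonds are new on the product side of this step, which are gone, and what separates its two sides in the calculation?

The first reactant, `COC(=O)[N-:8][N+:9](C)=[CH2:6]`, carries a methoxycarbonyl group on N8, the atom with the formal negative charge, and a methyl group on N9, the atom with the formal positive charge. Its C6 is a methylene end, double-bonded to N9. The second reactant, `CC[C:1]#[C:2]C`, is an internal alkyne with an ethyl group on C1 and a methyl group on C2. The product side holds the single molecule `CC[C:1]1=[C:2](C)[CH2:6][N:9](C)[N:8]1C(=O)OC`.

As drawn, from left to right, this step is a 1,3-dipolar cycloaddition of an azomethine imine to an alkyne.

The two ends of the chain C6, N9, N8 become bonded to the two alkyne carbons. The methylene end C6 joins the methyl-bearing C2, and the C6-C2 bond forms. N8, with its methoxycarbonyl group, joins the ethyl-bearing C1, and the N8-C1 bond forms. Two bonds form and none breaks. C6-N9 drops to a single bond. The triple bond C2-C1 drops to a double bond. The product molecule contains a five-membered ring with two adjacent nitrogen atoms. The formal charges of N8 and N9 are absent on the product side.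

Everything here is at B3LYP-D3(BJ)/def2-SVP in the gas phase, the geometries and harmonic frequencies too; each reaction energy is the difference between the separate, relaxed molecules of the two sides: what the product side has, less what the reactant side has; the class is one in which two molecules become one. The electronic reaction energy of this step, -66.7 kcal/mol, becomes -62.4 kcal/mol with zero-point energy: the correction amounts to +4.3 kcal/mol. The correction is a change in zero-point energy, the energy that every vibration keeps even at absolute zero: one molecule made from two has more vibrations than the two had together. Taking every class together, over 22,029 computed steps in which two molecules become one, none larger than 28 non-hydrogen atoms, the correction has a median of +4.5 kcal/mol, and four in five lie between +3.4 kcal/mol and +5.6 kcal/mol; without a class to go by, the estimate is the electronic reaction energy plus 4.5 kcal/mol, give or take 1.1 kcal/mol. That margin comes from the classes counted, most of them cycloadditions, and holds less often outside them. Set apart as this class, 137 counted steps show a median correction of +4.4 kcal/mol, with +4.0 kcal/mol to +4.7 kcal/mol for four in five; this step's own correction lies inside that range. On a further step of the class the estimate of the reaction energy with zero-point energy is its electronic reaction energy plus 4.4 kcal/mol, give or take 0.4 kcal/mol, as far as that range reaches from the median; the margins told here describe the correction's spread, not the reaction energy's accuracy. Worked on this step, the rule by the count of molecules gives -62.2 kcal/mol; computed: -62.4 kcal/mol; 0.2 kcal/mol apart, inside the count's margin of 1.1 kcal/mol. With the class known, -66.7 kcal/mol plus 4.4 kcal/mol comes to -62.3 kcal/mol, which leaves 0.1 kcal/mol to the computed -62.4 kcal/mol, inside the class's margin of 0.4 kcal/mol; the nearer estimate is the class's.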